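Note to self, the step as drawn: `C[C:6]([CH3:4])=[CH:9][CH-:8][N+:5]#[C:10]c1cccc(F)c1>>C[C:6](=[CH2:4])/[CH:9]=[CH:8]\[N:5]=[CH:10]\c1cccc(F)c1`. C10 carries a phenyl ring with fluorine meta to the point of attachment, is bonded to N5, and has no hydrogen on the left side. Next to N5 sits C8, which holds the formal negative charge, while N5 holds the formal positive one. C8 connects through C9 to C6, and C6 bears two methyl groups, of which C4 is one; the other methyl group stays untouched on both sides.

As drawn, from left to right, this step is a [1,6] shift of hydrogen from a methyl group, cis to the dipole on the far carbon of the vinyl group, to the nitrile carbon of a C-vinyl nitrile ylide, giving a 2-azatriene.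

H4 sits on C4 on the left and on C10 on the right, so H4-C4 breaks and H4-C10 forms. Reading the right side, C4-C6 rises to a double bond, C6-C9 drops to a single bond, C9-C8 rises to a double bond and N5-C10 drops from a triple to a double bond. The formal charges are gone from the right side.

The saddle point and the minima on both sides were optimised at B3LYP-D3(BJ)/def2-SVP, and each further level here is a single point on those geometries. How high is the saddle point above the reactant, what reaction energy goes with it, and how far does each number differ from level to level?

For the energies, the level is B3LYP-D3(BJ)/def2-SVP in the gas phase, the energies are given in electronic energy and a barrier is counted from the reactant at its lowest located minimum, unless something else is named. The calculation gives the step a barrier of 12.5 kcal/mol above the reactant at its lowest located minimum, in electronic energy at B3LYP-D3(BJ)/def2-SVP in the gas phase. Between its two ends stands a reaction energy that comes to -25.1 kcal/mol between the reactant and the product, each at its lowest located minimum, in electronic energy at B3LYP-D3(BJ)/def2-SVP in the gas phase.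

Now the single points, one level at a time, starting with the two that share the basis set of the geometry. The step has a barrier of 11.1 kcal/mol above the reactant at its lowest located minimum, in electronic energy at PBE0-D3(BJ)/def2-SVP//B3LYP-D3(BJ)/def2-SVP in the gas phase. Its two ends are separated by a reaction energy that comes to -24.7 kcal/mol between the reactant and the product, each at its lowest located minimum, in electronic energy at PBE0-D3(BJ)/def2-SVP//B3LYP-D3(BJ)/def2-SVP in the gas phase. From B3LYP-D3(BJ)/def2-SVP to PBE0-D3(BJ)/def2-SVP//B3LYP-D3(BJ)/def2-SVP the barrier, counted from the reactant at its lowest located minimum, falls by 1.4 kcal/mol; both barriers are in electronic energy in the gas phase.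

The next single point comes out with a barrier of 13.2 kcal/mol above the reactant at its lowest located minimum, in electronic energy at ωB97X-D/def2-SVP//B3LYP-D3(BJ)/def2-SVP in the gas phase. Beside it stands a reaction energy that comes to -25.7 kcal/mol between the reactant and the product, each at its lowest located minimum, in electronic energy at ωB97X-D/def2-SVP//B3LYP-D3(BJ)/def2-SVP in the gas phase. From B3LYP-D3(BJ)/def2-SVP to ωB97X-D/def2-SVP//B3LYP-D3(BJ)/def2-SVP the barrier, counted from the reactant at its lowest located minimum, moves by 0.7 kcal/mol: the two values count as about the same; both barriers are in electronic energy in the gas phase.

What happens on changing the basis set and keeping that functional? The step then has a barrier of 14.8 kcal/mol above the reactant at its lowest located minimum, in electronic energy at ωB97X-D/def2-TZVP//B3LYP-D3(BJ)/def2-SVP in the gas phase. The ends are separated by a reaction energy that comes to -26.1 kcal/mol between the reactant and the product, each at its lowest located minimum, in electronic energy at ωB97X-D/def2-TZVP//B3LYP-D3(BJ)/def2-SVP in the gas phase. From B3LYP-D3(BJ)/def2-SVP to ωB97X-D/def2-TZVP//B3LYP-D3(BJ)/def2-SVP the barrier, counted from the reactant at its lowest located minimum, rises by 2.3 kcal/mol; both barriers are in electronic energy in the gas phase.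

One level remains, a different functional on that same basis set. Here the step has a barrier of 16.5 kcal/mol above the reactant at its lowest located minimum, in electronic energy at M06-2X/def2-TZVP//B3LYP-D3(BJ)/def2-SVP in the gas phase. With it comes a reaction energy that comes to -27.0 kcal/mol between the reactant and the product, each at its lowest located minimum, in electronic energy at M06-2X/def2-TZVP//B3LYP-D3(BJ)/def2-SVP in the gas phase. From B3LYP-D3(BJ)/def2-SVP to M06-2X/def2-TZVP//B3LYP-D3(BJ)/def2-SVP the barrier, counted from the reactant at its lowest located minimum, rises by 4.0 kcal/mol; both barriers are in electronic energy in the gas phase.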